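I start with what is drawn. One molecule is `FC(F)[C:8]#[N+:9][S-:4]`. Its chain runs S4, N9, C8, and a difluoromethyl group sits on C8. S4 carries nothing beyond N9. The other molecule is `CC(=O)O[C:6]1=[CH:5]CCC1`. Its ring has five carbons. C5 and C6 share the ring double bond. An acetoxy group sits on C6, bound through its oxygen. C6 carries no hydrogen, and C5 carries one.

Two ends of the chain must meet two ends of the double bond. That gives me a fork. On one path C8-C5 forms and S4-C6 forms, and the acetoxy-bearing carbon ends up at sulfur: `FC(F)[C:8]#[N+:9][S-:4].CC(=O)O[C:6]1=[CH:5]CCC1>>CC(=O)O[C@:6]12CCC[C@H:5]1[C:8](C(F)F)=[N:9][S:4]2`. On the other path C8-C6 forms and S4-C5 forms, and the acetoxy-bearing carbon ends up at carbon: `FC(F)[C:8]#[N+:9][S-:4].CC(=O)O[C:6]1=[CH:5]CCC1>>CC(=O)O[C@@:6]12CCC[C@@H:5]1[S:4][N:9]=[C:8]2C(F)F`. On each path C5 and C6 end joined by a single bond, and C8 and N9 by a double bond.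

Before any number, I retell how a forecaster read these drawings. The forecaster reasoned that the ester oxygen on C6 would donate its lone pair into the double bond. It reasoned that C5 would then be the nucleophilic end of the alkene. The forecaster judged that the difluoromethyl group would lower the empty orbital of the dipole. The forecaster thought that this orbital would sit mainly on C8. The forecaster reasoned that the soft sulfur would act as the nucleophilic end of the dipole. Matching ends should then pair C8 with C5 and S4 with C6. The forecaster argued that C6 would be the more substituted carbon and should sit more easily beside a large sulfur with its long bond. On the other path the difluoromethyl group would press against the acetoxy group. The forecaster expected that the path with the acetoxy-bearing carbon at sulfur would have the lower barrier. The forecaster guessed a size for the gap between the two barriers.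

Here the level is ωB97M-V/def2-TZVP//B3LYP-D3(BJ)/def2-SVP in the gas phase, energies are told in electronic energy and a barrier is measured from the separated molecules, save where something else is named. On the order of the two barriers, the blind forecast that the acetoxy-bearing carbon at sulfur path would have the lower barrier holds: the barrier in electronic energy above the separated molecules at ωB97M-V/def2-TZVP//B3LYP-D3(BJ)/def2-SVP in the gas phase on the acetoxy-bearing carbon at carbon path, 7.3 kcal/mol, is higher than that on the acetoxy-bearing carbon at sulfur path, 3.4 kcal/mol. The blind forecast of 3.0 kcal/mol for the gap by which the acetoxy-bearing carbon at sulfur path would lie below the other, both barriers taken in electronic energy above the separated molecules at ωB97M-V/def2-TZVP//B3LYP-D3(BJ)/def2-SVP in the gas phase, came out 0.9 kcal/mol too small, which counts as a hit.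

I want the saddle points now. The bond orders are of Wiberg's kind, in the IAO basis, at B3LYP-D3(BJ)/def2-SVP. How far has each forming bond come on the acetoxy-bearing carbon at sulfur path? C8-C5 stands at 32% of its change in bond order at the transition state of the acetoxy-bearing carbon at sulfur path, and S4-C6 stands at 19% of its change in bond order. The two forming bonds have made 25% of their change in bond order on average.

I ask the same on the acetoxy-bearing carbon at carbon path. C8-C6 stands at 27% of its change in bond order at the transition state of the acetoxy-bearing carbon at carbon path, and S4-C5 stands at 24% of its change in bond order. The two forming bonds have made 26% of their change in bond order on average.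

Now I set the two paths side by side. The acetoxy-bearing carbon at sulfur path is favoured over the acetoxy-bearing carbon at carbon path, of the paths computed. Put as a gap, the barrier in electronic energy above the separated molecules at ωB97M-V/def2-TZVP//B3LYP-D3(BJ)/def2-SVP in the gas phase of the acetoxy-bearing carbon at sulfur path lies 3.9 kcal/mol below that of the acetoxy-bearing carbon at carbon path.

Where do the two saddle points differ? I begin with overall progress. The mean share of their change in bond order that the two forming bonds have made at the transition state of the acetoxy-bearing carbon at carbon path, 26%, and that at the transition state of the acetoxy-bearing carbon at sulfur path, 25%, are about the same. The transition state is early in both paths.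

Next I read the balance between the two forming bonds. The synchronicity at the transition state of the acetoxy-bearing carbon at carbon path, 0.95, is larger than that at the transition state of the acetoxy-bearing carbon at sulfur path, 0.75.

I turn to the products. The reaction energy in electronic energy between the separate, relaxed molecules of the two sides at ωB97M-V/def2-TZVP//B3LYP-D3(BJ)/def2-SVP in the gas phase on the acetoxy-bearing carbon at sulfur path, -65.8 kcal/mol, is lower than that on the acetoxy-bearing carbon at carbon path, -63.4 kcal/mol.

One more look at the two barriers closes my check: the barrier in electronic energy above the separated molecules at B3LYP-D3(BJ)/def2-SVP in the gas phase on the acetoxy-bearing carbon at sulfur path, -2.5 kcal/mol, is lower than that on the acetoxy-bearing carbon at carbon path, 0.8 kcal/mol.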